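`O=c1o[cH:9][cH:2][c:7](C(F)(F)F)[cH:5]1.CS[C:4]#[CH:1]>>CS[C:4]1=[CH:1][C@H:5]2C(=O)O[C@@H:9]1[CH:2]=[C:7]2C(F)(F)F`

`O=c1o[cH:9][cH:2][c:7](C(F)(F)F)[cH:5]1.[CH:1]#[CH:4]>>O=C1O[C@@H:9]2[CH:2]=[C:7](C(F)(F)F)[C@H:5]1[CH:1]=[CH:4]2`

One class holds both reactions shown: taken from left to right as drawn, either one is a Diels-Alder reaction of a 2-pyrone with an alkyne.

Both reactions start from the same pyrone, with the trifluoromethyl group on C7. The pyrone is a six-membered ring. Going round it from the carbonyl carbon, you meet the ring oxygen, C9, C2, C7 and C5, with double bonds drawn at C2-C9 and C5-C7. Its partner on the left-hand side is an alkyne with the triple bond C1-C4. In the methylthio member, that alkyne carries the methylthio group on C4 and a hydrogen on C1. In the hydrogen member, it is plain acetylene, with a hydrogen on each carbon.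

The right-hand side of each reaction is a single molecule, a bridged bicyclic lactone. Two bonds form, C5-C1 and C9-C4, and no bond breaks. C1-C4 is a double bond on the right-hand side. C2-C9 and C5-C7 each drop to a single bond, and C7-C2 rises to a double bond. C5 and C9 are now the bridgeheads, joined through C1 and C4, through C7 and C2, and through the ester unit.

The one group that changes is the one on C4: methylthio in the methylthio member, hydrogen in the hydrogen member. It sits directly on an atom whose bonds change, on both sides. On the left-hand side, C4 is an alkyne carbon. On the right-hand side, C4 is bonded to C9 and double-bonded to C1.

Two reaction energies within 1.0 kcal/mol of each other are too close to call; otherwise the more negative one is named as the lower; right-hand side less left-hand side, taken between the separate, relaxed molecules of the two sides: that is either member's reaction energy; the four numbers rest on the structures optimised at B3LYP-D3(BJ)/def2-SVP; the reaction energies compared are electronic ones, for the gas phase.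

The methylthio member's reaction energy at B3LYP/def2-SVP amounts to -33.5 kcal/mol, the hydrogen member's to -34.2 kcal/mol; the two differ by 0.7 kcal/mol: too close to call.

The methylthio member has a reaction energy of -42.3 kcal/mol at B3LYP-D3(BJ)/def2-SVP, the hydrogen member one of -40.4 kcal/mol; the two differ by 1.9 kcal/mol, with the methylthio member the lower.

The difference, the hydrogen member's reaction energy less the methylthio member's, is what a formal exchange would cost or give: the hydrogen member's reaction forwards together with the methylthio member's backwards.

Putting B3LYP-D3(BJ)/def2-SVP in place of B3LYP/def2-SVP shifts the methylthio member's reaction energy by -8.8 kcal/mol and the hydrogen member's by -6.2 kcal/mol; the difference was -0.7 kcal/mol and becomes +1.9 kcal/mol: a change of 2.6 kcal/mol.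

Within the class (533 counted pairs from 315 reactions), the median sizes are 8.9 kcal/mol for the shift of a reaction energy and 1.1 kcal/mol for the change of a difference; in eight pairs out of ten the change stays at 2.3 kcal/mol or less; a lower member is named at B3LYP/def2-SVP in 419 pairs; at B3LYP-D3(BJ)/def2-SVP that member stays lower in 364, gives way in 4, and the call is too close in 51; this pair was itself counted.

If a further pair from the class is to be judged, the difference at B3LYP/def2-SVP serves as the estimate at B3LYP-D3(BJ)/def2-SVP, to within 2.3 kcal/mol eight times out of ten; the lower member stays the lower in 364 of 419 pairs that can be ranked; for a single reaction energy the median shift is 8.9 kcal/mol, two times the difference's 1.1 kcal/mol or more; the 2.3 kcal/mol reflects how the differences scatter, not how accurate either level is.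

This pair: a change of 2.6 kcal/mol in the difference, outside the 2.3 kcal/mol that covers eight pairs in ten; no ranking can be given at B3LYP/def2-SVP; at B3LYP-D3(BJ)/def2-SVP the methylthio member is the lower.

How often such an estimate holds was counted on some computed cases of the class; for further cases it may hold less often.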